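What does it take to turn `COC[C@@H:3]1[CH:5]=[CH:1][CH2:2][O:6][S@:7]1=O>>COC/[CH:3]=[CH:5]\[CH:1]=[CH2:2].O=[S:7]=[O:6]` into its products, and how high is the barrier?

The two bonds that have to break are C3-S7 and C2-O6. As drawn, from left to right, this step is a retro-hetero-Diels-Alder loss of sulfur dioxide from a sultine to a diene. The reactant `COC[C@@H:3]1[CH:5]=[CH:1][CH2:2][O:6][S@:7]1=O` is a six-membered ring of C3, C5, C1, C2, O6 and S7, with a double bond between C5 and C1. C3 bears one hydrogen and the methoxymethyl group, and it is bonded to S7. C2 is a methylene group bonded to O6. S7 bears O6, C3 and a further oxygen joined by a double bond, and both C3 and S7 are stereocentres as drawn. C5-C1 drops to a single bond. C3-C5 rises to a double bond, and C1-C2 rises to a double bond. O6-S7 rises to a double bond as well. The products are the diene `[CH2:2]=[CH:1]/[CH:5]=[CH:3]\COC`, in which C2 is a terminal methylene and the methoxymethyl group on C3 stands cis to C1 across the new C3-C5 double bond, and sulfur dioxide `O=S=O`.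

B3LYP-D3(BJ)/def2-SVP, gas phase, for energies, geometries and harmonic frequencies alike; in this class one molecule passes through the saddle point, and both barriers count from the reactant at its lowest located minimum. The path computed for this step runs through the endo saddle point. At absolute zero the vibrations still hold energy, the zero-point energy; its change up to the saddle point corrects the electronic barrier. This step's barrier is 25.5 kcal/mol in electronic energy and 23.7 kcal/mol with zero-point energy: a correction of -1.8 kcal/mol. In the 324 steps counted for this class the median correction is -1.7 kcal/mol, four in five from -1.9 kcal/mol to -1.5 kcal/mol; this step's correction lies inside that range. Taking 1.7 kcal/mol off the electronic barrier of each of these steps gave the one with zero-point energy to within 0.2 kcal/mol in at least four cases in five: the margin to keep. What the median correction gives here, 23.8 kcal/mol, misses the computed 23.7 kcal/mol by 0.1 kcal/mol: inside the margin.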